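Start with what is drawn: `CS(=O)(=O)[N:2]=[N+:1]=[N-:6].C[C:3]#[CH:8]>>CS(=O)(=O)[n:2]1[n:1][n:6][cH:8][c:3]1C`. Here the azide `CS(=O)(=O)[N:2]=[N+:1]=[N-:6]` meets the alkyne `[CH:8]#[C:3]C`. The azide nitrogens run N2, N1, N6 along a chain, and N2 carries the sulfonyl group. The alkyne carbons are C3, which bears the methyl group, and C8, which bears a hydrogen. Two bonds form, N2-C3 and N6-C8. The product ring has five atoms.

The second reaction keeps the azide and puts a dimethoxyboryl group in place of the methyl: `CS(=O)(=O)[N:2]=[N+:1]=[N-:6].COB(OC)[C:3]#[CH:8]>>COB(OC)[c:3]1[n:2](S(C)(=O)=O)[n:1][n:6][cH:8]1`. Its alkyne is `[CH:8]#[C:3]B(OC)OC`. The varied group stands directly on C3, an atom that takes on a new bond, and boron is the atom joined to C3. The two methoxy groups hang on that boron, away from the alkyne. In both products C3 sits in the ring beside N2.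

The forecaster reasoned that the sulfonyl group would pull electron density out of the azide and lower its frontier orbitals. The forecaster thought that a methyl group would do little for the alkyne. It reasoned that the empty p orbital on boron would conjugate with the alkyne and lower the alkyne's unoccupied orbitals. That should bring them closer to the occupied orbitals of the azide. The forecaster expected the boron to accept some electron density from a lone pair on the approaching nitrogen as well. The forecaster expected the dimethoxyboryl member to have the lower barrier, and it guessed a size for the gap.

Unless something else is named, barriers are counted from the separated molecules and given in electronic energy, in the gas phase, at ωB97M-V/def2-TZVP//B3LYP-D3(BJ)/def2-SVP. The blind forecast that the dimethoxyboryl member would have the lower barrier holds: the barrier in electronic energy above the separated molecules at ωB97M-V/def2-TZVP//B3LYP-D3(BJ)/def2-SVP in the gas phase for the dimethoxyboryl member, 15.6 kcal/mol, is lower than that for the methyl member, 19.1 kcal/mol. As for the size of the difference, the blind forecast of 4.0 kcal/mol for the gap by which the dimethoxyboryl member would lie below the other, both barriers taken in electronic energy above the separated molecules at ωB97M-V/def2-TZVP//B3LYP-D3(BJ)/def2-SVP in the gas phase, came out 0.5 kcal/mol too large, which counts as a hit. Across the pair, the barrier in electronic energy above the separated molecules at ωB97M-V/def2-TZVP//B3LYP-D3(BJ)/def2-SVP in the gas phase of the methyl member lies 3.5 kcal/mol above that of the dimethoxyboryl member. Beside it, the barrier in electronic energy above the separated molecules at B3LYP-D3(BJ)/def2-SVP in the gas phase for the dimethoxyboryl member, 6.7 kcal/mol, is lower than that for the methyl member, 12.7 kcal/mol.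

Now each transition state in turn. The charges are IAO charges and the bond orders are of Wiberg's kind, in the IAO basis, at B3LYP-D3(BJ)/def2-SVP. The varied group stands on C3. The question to begin with is what charge that carbon carries. The charge on C3 at the transition state of the methyl member, 0.05 e, is more positive than that at the transition state of the dimethoxyboryl member, -0.10 e. The atom bonding to C3 is N2. At this nitrogen, the charge on N2 at the transition state of the dimethoxyboryl member, -0.46 e, is more positive than that at the transition state of the methyl member, -0.49 e. The other new bond runs from N6 to C8, and the progress of the bonds comes into view here. The two members are about the same in the mean share of their change in bond order that the two forming bonds have made and the charge on N6, all at the transition state. How evenly do the two new bonds form in each member? The calculation sets a synchronicity of 0.82 at the transition state of the methyl member beside a synchronicity of 0.77 at the transition state of the dimethoxyboryl member. As for the place on the path, the transition state is early in both members. Where the step ends, the reaction energy in electronic energy between the separate, relaxed molecules of the two sides at ωB97M-V/def2-TZVP//B3LYP-D3(BJ)/def2-SVP in the gas phase for the methyl member, -65.4 kcal/mol, is lower than that for the dimethoxyboryl member, -63.7 kcal/mol.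

That leaves C8, the alkyne carbon with the hydrogen, which is the partner of N6. The charge on C8 at the transition state of the methyl member, -0.23 e, is more negative than that at the transition state of the dimethoxyboryl member, -0.18 e. Does the charge on C8 at the transition state go along with the barrier in this pair?

In this pair the lower barrier in electronic energy above the separated molecules at ωB97M-V/def2-TZVP//B3LYP-D3(BJ)/def2-SVP in the gas phase goes with the less negative charge on C8 at the transition state.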